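Notes to self on the elimination `CO[CH2:2][CH2:9][O:5][CH:8]=[O:7]>>CO[CH:2]=[CH2:9].[O:5]=[CH:8][OH:7]`. Start with what sits where in `CO[CH2:2][CH2:9][O:5][CH:8]=[O:7]`. C2 carries a methoxy group, the hydrogen H2 and the methylene carbon C9. C9 is bonded to O5, the ester oxygen of a formate group, whose carbon C8 bears only a hydrogen and the carbonyl oxygen O7. To reach `[CH2:9]=[CH:2]OC` and `[O:5]=[CH:8][OH:7]`, the H2-O7 bond forms, H2-C2 breaks and C9-O5 breaks. C2-C9 rises to a double bond, O5-C8 rises to a double bond, and C8-O7 drops to a single bond. At the transition state the reacting atoms form a ring of six atoms.

Now the view from the structures alone. The forecaster reasoned that the methoxy group would be conjugated with the new double bond in the product and should pull the barrier down a little against a plain alkyl ester. It thought the formate oxygen would be a weaker acceptor for the hydrogen than an acetate oxygen, which should push the other way. Overall the forecaster expected a barrier ordinary for ester eliminations of this kind, trimmed somewhat by the methoxy group. For the reaction energy, the forecaster argued that strong sigma bonds would be traded for a weaker pi bond, so the products should lie above the reactant, with the conjugation expected to soften this.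

Convention before any energy: barriers are counted from the reactant at its lowest located minimum; unless something else is named they are given in electronic energy, in the gas phase, at ωB97M-V/def2-TZVP//B3LYP-D3(BJ)/def2-SVP. For this saddle point the calculation gives a 54.7 kcal/mol barrier in electronic energy above the reactant at its lowest located minimum at ωB97M-V/def2-TZVP//B3LYP-D3(BJ)/def2-SVP in the gas phase. On the height of the barrier, the blind forecast of 47.0 kcal/mol for the barrier in electronic energy above the reactant at its lowest located minimum at ωB97M-V/def2-TZVP//B3LYP-D3(BJ)/def2-SVP in the gas phase came out 7.7 kcal/mol too low. The two products come with a reaction energy in electronic energy between the separate, relaxed molecules of the two sides at ωB97M-V/def2-TZVP//B3LYP-D3(BJ)/def2-SVP in the gas phase that comes to 11.7 kcal/mol. The blind forecast of 15.0 kcal/mol for the reaction energy in electronic energy between the separate, relaxed molecules of the two sides at ωB97M-V/def2-TZVP//B3LYP-D3(BJ)/def2-SVP in the gas phase came out 3.3 kcal/mol too high.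

Next, the kind of energy. Zero-point energy is the vibrational energy that a molecule keeps even in its lowest vibrational state. With it included one has a 49.6 kcal/mol barrier in electronic energy with zero-point energy above the reactant at its lowest located minimum at ωB97M-V/def2-TZVP//B3LYP-D3(BJ)/def2-SVP in the gas phase. The enthalpy version is a 49.7 kcal/mol barrier in enthalpy above the reactant at its lowest located minimum at ωB97M-V/def2-TZVP//B3LYP-D3(BJ)/def2-SVP in the gas phase. Then the step to free energy: going from electronic energy to free energy (harmonic, 1 atm) at B3LYP-D3(BJ)/def2-SVP in the gas phase lowers the barrier, counted from the reactant at its lowest located minimum, by 5.2 kcal/mol.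

Other levels, same structures: on the geometries optimised at B3LYP-D3(BJ)/def2-SVP, the saddle point's and those of the minima on both sides, the barrier in electronic energy above the reactant at its lowest located minimum in the gas phase comes to 51.2 kcal/mol at B3LYP-D3(BJ)/def2-SVP, 57.6 kcal/mol at M06-2X/6-311+G(d,p), 56.3 kcal/mol at ωB97X-D/def2-SVP and 54.7 kcal/mol at ωB97M-V/def2-TZVP. Against the level of the geometry, going from B3LYP-D3(BJ)/def2-SVP to M06-2X/6-311+G(d,p)//B3LYP-D3(BJ)/def2-SVP, in electronic energy in the gas phase, raises the barrier, counted from the reactant at its lowest located minimum, by 6.4 kcal/mol. Likewise, going from B3LYP-D3(BJ)/def2-SVP to ωB97X-D/def2-SVP//B3LYP-D3(BJ)/def2-SVP, in electronic energy in the gas phase, raises the barrier, counted from the reactant at its lowest located minimum, by 5.1 kcal/mol. The number I will probably want to quote later, with the low modes treated and the standard state changed, is a 49.5 kcal/mol barrier in free energy (low modes after Grimme, 1 M) above the reactant at its lowest located minimum at ωB97M-V/def2-TZVP//B3LYP-D3(BJ)/def2-SVP in the gas phase.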